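Notes to self on this step: `C(C)N(c1c([c:7]cc(N(CC)CC)n1)N(C[CH:4]=[CH2:1])C(C1CCCCC1)=O)CC>>C(C)N(c1nc(c2[c:7]([CH2:1][CH:4]CN2C(C2CCCCC2)=O)c1)N(CC)CC)CC`. C7 is the radical carbon of the pyridine ring, flanked by a ring carbon bearing hydrogen and by the ring carbon that bears the amide nitrogen. That nitrogen carries the cyclohexanecarbonyl group and the allyl group, whose terminal methylene is C1 and whose inner alkene carbon is C4. Two diethylamino groups sit on the pyridine ring, one of them beside the carbon bearing the amide nitrogen. C1-C7 forms, and C1-C4 becomes single; the product carries its radical on C4. As drawn, the step is a closure of a six-membered ring by an aryl radical onto an allyl group.

The forecaster reasoned that a very reactive aryl radical and a strongly exothermic bond change should give an early transition state with a long forming bond. The forecaster thought attack at a terminal alkene carbon should be cheap in itself. It expected the closure to pay extra because the three-atom tether would have to bend for C1 to reach the radical lobe. The forecaster also pictured the transition state as somewhat compressed by the ring. It concluded that the barrier should carry both the intrinsic cost and that extra charge.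

Now the geometry. The saddle point shows C1-C7 of length 2.33 Å in the transition state and C1-C4 measuring 1.35 Å at the saddle point. For the forming bond, the forecast of 2.30 Å for C1-C7 is 0.03 Å shorter than the calculated value. For comparison, the two minima give a C1-C4 length of 1.32 Å at the path's start, C1-C4 measuring 1.49 Å at the product end of the path and C1-C7 measuring 1.51 Å at the end of the path.

Next, the energies. Values are gas-phase electronic energy, measured from the minimum at the start of the path. Coordinates and energies were taken from OrbMol v2, which is a neural network potential. This step has a 4.6 kcal/mol barrier. The blind guess of 9.0 kcal/mol for the barrier lies 4.4 kcal/mol over the calculated value. Last comes a -38.9 kcal/mol reaction energy, between the minima at either end. The path began from one initial conformer. The potential approximates ωB97M-V with def2-TZVPD.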